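The question is how high the barrier is for the ring-forming addition of five aryl compounds to the alkyne `N#CC#CC#N`, and which other computed quantity changes from member to member along with it.

Begin at the reacting atoms. In `FC(F)c1ccc([C:9]#[N+:2][S-:1])cc1` the atoms C9, N2 and S1 form a chain. C9 carries the aryl ring and is triply bonded to N2, N2 bears a formal plus charge, and S1 is the end of the chain and bears a formal minus charge. In `N#C[C:3]#[C:4]C#N` the atoms C3 and C4 are joined by a triple bond, and each carries one cyano group. Each carbon of the alkyne therefore has a cyano group right beside it, and C9 has the aryl ring beside it.

The whole step reads `FC(F)c1ccc([C:9]#[N+:2][S-:1])cc1.N#C[C:3]#[C:4]C#N>>N#C[c:3]1[c:9](-c2ccc(C(F)F)cc2)[n:2][s:1][c:4]1C#N`. Two bonds form, C9-C3 and S1-C4. C9-N2 and C3-C4 are triple bonds in the reactants and ring bonds in the product. The product holds a five-membered ring with nitrogen and sulfur side by side. The aryl ring stands on the carbon next to nitrogen, and the other two ring carbons each carry a cyano group.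

What differs between the members? The reacting atoms and their direct neighbours are the same in all five. The varied group stands on the aryl ring, para to the ring carbon that bears C9, and it is bonded to none of the reacting atoms. Beside the difluoromethyl compound above stand the acetoxy compound `CC(=O)Oc1ccc(C#[N+][S-])cc1`, the trifluoroacetyl compound `O=C(c1ccc(C#[N+][S-])cc1)C(F)(F)F`, the formyl compound `O=Cc1ccc(C#[N+][S-])cc1` and the trifluoromethoxy compound `FC(F)(F)Oc1ccc(C#[N+][S-])cc1`.

The drawn structures allow two groupings. By the atom bound to the aryl ring, the acetoxy and trifluoromethoxy members have oxygen there, and the other three have carbon. Among those three, the formyl and trifluoroacetyl members place a carbonyl carbon on the ring, while the difluoromethyl member places a carbon with one hydrogen and two fluorines. By fluorine, the difluoromethyl, trifluoroacetyl and trifluoromethoxy members contain it, and the formyl and acetoxy members do not.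

How high is the climb for each member? For all the energies here, the level is ωB97M-V/def2-TZVP//B3LYP-D3(BJ)/def2-SVP in the gas phase and the energies are given in electronic energy, unless something else is named; a barrier is counted from the separated molecules. The calculation gives a barrier for the difluoromethyl member of 3.4 kcal/mol in electronic energy above the separated molecules at ωB97M-V/def2-TZVP//B3LYP-D3(BJ)/def2-SVP in the gas phase. Setting two of the others side by side, the barrier in electronic energy above the separated molecules at ωB97M-V/def2-TZVP//B3LYP-D3(BJ)/def2-SVP in the gas phase for the acetoxy member, 3.0 kcal/mol, is lower than that for the trifluoroacetyl member, 4.3 kcal/mol. For the remaining pair, the barrier in electronic energy above the separated molecules at ωB97M-V/def2-TZVP//B3LYP-D3(BJ)/def2-SVP in the gas phase for the formyl member, 3.9 kcal/mol, and that for the trifluoromethoxy member, 3.4 kcal/mol, are about the same. The five members span a range of 1.3 kcal/mol between the lowest and the highest value of the barrier in electronic energy above the separated molecules at ωB97M-V/def2-TZVP//B3LYP-D3(BJ)/def2-SVP in the gas phase in the series. The series also shows a range of 2.2 kcal/mol between the lowest and the highest value of the barrier in electronic energy above the separated molecules at B3LYP-D3(BJ)/def2-SVP in the gas phase in the series.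

Does the reaction energy change from member to member along with the barrier? Every member closes the same ring, and the varied group is carried through unchanged from reactant to product. The five members line up in rising order of the reaction energy in electronic energy between the separate, relaxed molecules of the two sides at ωB97M-V/def2-TZVP//B3LYP-D3(BJ)/def2-SVP in the gas phase: the trifluoroacetyl member, -88.8 kcal/mol, and the formyl member, -88.6 kcal/mol, and the difluoromethyl member, -88.5 kcal/mol, and the trifluoromethoxy member, -88.5 kcal/mol, and the acetoxy member, -88.1 kcal/mol, about the same.

Now the transition state itself. For what comes next, bond orders are Wiberg bond orders in the IAO basis and charges are IAO charges, at B3LYP-D3(BJ)/def2-SVP. In the calculation, the transition state is early in all five members.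

How far have the two new bonds come there? C9-C3 has made 15% of its change in bond order at the transition state of the difluoromethyl member, and S1-C4 has made 25% of its change in bond order. Turning to a member with a carbonyl carbon on the ring, C9-C3 has made 16% of its change in bond order at the transition state of the trifluoroacetyl member, and S1-C4 has made 24% of its change in bond order. Among the members with oxygen on the ring, C9-C3 has made 15% of its change in bond order at the transition state of the acetoxy member, and S1-C4 has made 25% of its change in bond order.

What about the charge on the sulfur end of the chain, the atom that takes up the new bond to C4? The optimised structures carry a charge of 0.14 e on S1 at the transition state of the acetoxy member and a charge of 0.15 e on S1 at the transition state of the difluoromethyl member. Next come a charge of 0.15 e on S1 at the transition state of the trifluoromethoxy member and a charge of 0.16 e on S1 at the transition state of the formyl member. Then comes a charge of 0.17 e on S1 at the transition state of the trifluoroacetyl member.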